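The bonds that have to be made and broken stand between the labelled atoms of `COC(=O)[C@H:3]1[CH2:7][C@@H:2]2[CH:8]=[CH:4][C@H:6]1[CH:5]=[CH:9]2>>COC(=O)[CH:3]=[CH2:7].[cH:2]1[cH:8][cH:4][cH:6][cH:5][cH:9]1`. As drawn, from left to right, this step is a retro-Diels-Alder loss of an alkene from a bicyclooctadiene to an arene.

The reactant is a bicyclic methyl ester. C2 and C6 are its bridgeheads, each carrying one hydrogen, and three bridges of two carbons join them. One bridge is saturated: C7 is a methylene group bonded to C2, and C3 is bonded to C7 and to C6. C3 carries one hydrogen and the ester group, attached through its carbonyl carbon. The other two bridges are alkenes, each of whose carbons carries one hydrogen. In one, C8-C4 is the double bond, with C8 on C2 and C4 on C6. In the other, C5-C9 is the double bond, with C9 on C2 and C5 on C6.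

Two bonds break, C2-C7 and C6-C3, and these are the two bonds that tie the saturated bridge to the bridgeheads. Every other change is a change of order between atoms that are already bonded. C3-C7, a single bond in the reactant, rises to a double bond. C2-C8, C2-C9, C4-C6 and C6-C5, all single in the reactant, gain double-bond character. C8-C4 and C5-C9 drop in bond order, from drawn double bonds to ring bonds of the arene. No bond of the ester group changes.

The products are two separate molecules. One is benzene, whose new six-membered arene ring runs through C2, C8, C4, C6, C5 and C9, with one hydrogen on each. The other is methyl acrylate, a new alkene in which C3 bears the ester group and one hydrogen, and C7 is a methylene end.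

Counted from the reactant at its lowest located minimum; in this class one molecule passes through the saddle point; all at B3LYP-D3(BJ)/def2-SVP in the gas phase, the geometries and harmonic frequencies too. The energy that vibrations keep at absolute zero, the zero-point energy, differs between starting point and saddle point: that difference is added. The barrier goes from 22.6 kcal/mol in electronic energy to 20.3 kcal/mol with zero-point energy: by -2.3 kcal/mol. Four in five of 113 counted reactions of the class show a correction from -3.0 kcal/mol to -2.5 kcal/mol, median -2.7 kcal/mol. For a further reaction of the class: its electronic barrier less 2.7 kcal/mol, margin 0.3 kcal/mol: enough in at least four of five counted reactions. Here: 19.9 kcal/mol with the median correction, 20.3 kcal/mol by the calculation: 0.4 kcal/mol apart, outside the margin. This step's electronic barrier is better taken from ωB97M-V/def2-TZVP, which on the same geometries gives 30.0 kcal/mol.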